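`CCO[C:6](OCC)=[C:1]=O.C[C:3]#[CH:8]`

Start with what touches the reacting carbons. Every member pairs a ketene, with two identical groups on its terminal carbon C6, with the same alkyne, `[CH:8]#[C:3]C`, in which C3 carries the methyl group and C8 the hydrogen. The ethoxy member is drawn as `CCO[C:6](OCC)=[C:1]=O.C[C:3]#[CH:8]>>CCO[C:6]1(OCC)[C:1](=O)[CH:8]=[C:3]1C`. Two bonds form in every member, C6-C3 and C1-C8. C6-C1 drops to a single bond, and C8-C3 is drawn triple in the alkyne and double in the product. The product keeps its oxygen on C1 and has the methyl group on C3, next to C6.

The ring closed in each product has four carbons, and only the groups on it differ. In the ethoxy member, two oxygens sit directly on C6. The isopropyl member, `CC(C)[C:6](=[C:1]=O)C(C)C`, has a branched carbon on each side of C6, and each of those carbons bears two methyl groups. In the methoxymethyl member, `COC[C:6](=[C:1]=O)COC`, each group on C6 starts with a methylene carbon that carries a methoxy group. The cyanomethyl member, `N#CC[C:6](=[C:1]=O)CC#N`, also has methylene carbons on C6, but these carry cyano groups. Sorted by what touches C6, the four make two groups: oxygen in the ethoxy member and carbon in the other three. Among those three, the isopropyl member has a branched carbon there, and the other two have a methylene carbon.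

The forecaster reasoned that the alkyne would attack C1 first and that C6-C3 would close afterward. The forecaster reasoned that two things would set the barrier: how electron-poor C1 was and how much clutter stood around C6. The forecaster thought that the slender cyanomethyl groups would pull density out of the ketene and make C1 a better partner for the alkyne. Methoxymethyl groups were thought to be a weaker version of the same. Ethoxy on C6 should push lone-pair density into the ketene, and that should make C1 less electrophilic and raise the barrier. Isopropyl groups should wall off C6, and the forecaster expected that penalty to outweigh the electronic penalty of ethoxy. The forecaster concluded that the barriers would rise from cyanomethyl through methoxymethyl and ethoxy to isopropyl.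

Now for the calculation. What follows is electronic energy at ωB97M-V/def2-TZVP on geometries from B3LYP-D3(BJ)/def2-SVP in the gas phase wherever nothing else is named, with each barrier counted from the separated molecules. The blind forecast that the barriers would rise in the order the cyanomethyl member, the methoxymethyl member, the ethoxy member and the isopropyl member does not hold: in rising order of the barrier in electronic energy above the separated molecules at ωB97M-V/def2-TZVP//B3LYP-D3(BJ)/def2-SVP in the gas phase: the ethoxy member, 12.2 kcal/mol; the cyanomethyl member, 23.7 kcal/mol; the methoxymethyl member, 28.5 kcal/mol; the isopropyl member, 30.2 kcal/mol. The computed series spans a range of 18.0 kcal/mol between the lowest and the highest value of the barrier in electronic energy above the separated molecules at ωB97M-V/def2-TZVP//B3LYP-D3(BJ)/def2-SVP in the gas phase in the series.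

What do the transition states look like? Charges are IAO charges and bond orders are Wiberg bond orders in the IAO basis, at B3LYP-D3(BJ)/def2-SVP. Take the distance between the two carbons at the C6 end of the new ring. In the optimised structures, in rising order of the length of C6-C3 at the transition state: the methoxymethyl member, 2.65 Å; the cyanomethyl member, 2.69 Å; the isopropyl member, 2.76 Å; the ethoxy member, 2.89 Å. Does this distance go along with the barrier here?

Among the four members, in four of the six pairs that differ in both, the lower barrier in electronic energy above the separated molecules at ωB97M-V/def2-TZVP//B3LYP-D3(BJ)/def2-SVP in the gas phase goes with the longer C6-C3 distance at the transition state, in the other two with the shorter: the two do not go one way together.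

Now the other new bond, C1-C8. In rising order of the share of its change in bond order that C1-C8 has made at the transition state: the ethoxy member, 34%; the cyanomethyl member, 66%, and the isopropyl member, 68%, and the methoxymethyl member, 71%, about the same. Set that beside the bond at C6. C6-C3 has covered 8% of the way to its product bond order at the transition state of the ethoxy member, and C6-C3 has covered 21% of the way to its product bond order at the transition state of the cyanomethyl member. C6-C3 has covered 24% of the way to its product bond order at the transition state of the isopropyl member, and C6-C3 has covered 27% of the way to its product bond order at the transition state of the methoxymethyl member. The transition state of the ethoxy member is early. For the remaining three, the transition state of the cyanomethyl member is central, the transition state of the isopropyl member is central and the transition state of the methoxymethyl member is central.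

Next, the charges, beginning with the central ketene carbon. In rising order of the charge on C1 at the transition state: the ethoxy member, 0.26 e; the isopropyl member, 0.29 e; the cyanomethyl member, 0.32 e, and the methoxymethyl member, 0.32 e, about the same. On the alkyne carbons, the ethoxy member carries -0.20 e on C8 at the transition state of the ethoxy member and 0.07 e on C3. The cyanomethyl member carries -0.16 e on C8 at the transition state of the cyanomethyl member and 0.14 e on C3. The isopropyl member carries -0.17 e on C8 at the transition state of the isopropyl member and 0.09 e on C3. The methoxymethyl member carries -0.19 e on C8 at the transition state of the methoxymethyl member and 0.15 e on C3. Then comes the terminal ketene carbon, where the groups sit. In rising order of the charge on C6 at the transition state: the methoxymethyl member, -0.15 e; the cyanomethyl member, -0.12 e; the isopropyl member, -0.08 e; the ethoxy member, 0.20 e. Does the charge on C6 go along with the barrier here?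

Among the four members, in four of the six pairs that differ in both, the lower barrier in electronic energy above the separated molecules at ωB97M-V/def2-TZVP//B3LYP-D3(BJ)/def2-SVP in the gas phase goes with the more positive charge on C6 at the transition state, in the other two with the more negative: the two do not go one way together.

Last come the reaction energies of the four members. In rising order of the reaction energy in electronic energy between the separate, relaxed molecules of the two sides at ωB97M-V/def2-TZVP//B3LYP-D3(BJ)/def2-SVP in the gas phase: the ethoxy member, -59.9 kcal/mol; the cyanomethyl member, -47.8 kcal/mol; the isopropyl member, -43.4 kcal/mol, and the methoxymethyl member, -42.8 kcal/mol, about the same. Does the reaction energy go along with the barrier here?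

Among the four members, in every pair that differs in both, the lower barrier in electronic energy above the separated molecules at ωB97M-V/def2-TZVP//B3LYP-D3(BJ)/def2-SVP in the gas phase goes with the lower reaction energy between the separate, relaxed molecules of the two sides; in one further pair the barrier differs though the reaction energy does not.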